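Student: Which number is the barrier of this step, when one saddle point can be quoted in several ways?

Tutor: Let us start from the drawing, before any energy: `c1coc([C:8]2=[CH:3][C@@H:1]([SiH3:7])[CH:9]=[CH:6]2)c1>>c1coc([C:8]2=[CH:6][C@H:9]([SiH3:7])[CH:1]=[CH:3]2)c1`. The central ring holds five carbon atoms. C1 is its one saturated atom and carries the silyl group, with C3 and C9 as its ring neighbours. The furyl group sits on C8, which is bonded to C3 and C6 and so stands two bonds away from both C1 and C9. Comparing the two sides, Si7-C1 breaks and Si7-C9 forms. C1-C3 rises to a double bond, and so does C6-C8. C9-C6 drops to a single bond, and so does C8-C3. The step drawn here, read from left to right, is a [1,5]-sigmatropic shift of a silyl group around a cyclopentadiene ring.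

The forecaster reasoned that silicon was large and polarizable, and that the carbon-silicon bond was long and weak. It pictured silicon bridging C1 and C9 at the saddle point. It thought the ring would hold those two carbons close, and that little distortion would be needed. The forecaster expected the barrier to be low. The forecaster reasoned that the furyl group on C8 would keep its conjugation with the ring diene across the shift. It concluded that the shift would be degenerate, and that the two sides would be equal in energy.

Now to your question, which needs a stated convention. Barriers are counted from the reactant at its lowest located minimum; unless something else is named they are given in electronic energy, in the gas phase, at ωB97M-V/def2-TZVP//B3LYP-D3(BJ)/def2-SVP. The calculation arrives at a barrier in electronic energy above the reactant at its lowest located minimum at ωB97M-V/def2-TZVP//B3LYP-D3(BJ)/def2-SVP in the gas phase that comes to 13.4 kcal/mol. The blind forecast of 14.0 kcal/mol for the barrier in electronic energy above the reactant at its lowest located minimum at ωB97M-V/def2-TZVP//B3LYP-D3(BJ)/def2-SVP in the gas phase came out 0.6 kcal/mol too high, which counts as a hit.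

That is one number for one saddle point. Next, keep the geometries and change only the method behind the energy. With the saddle point and the minima on both sides kept as optimised at B3LYP-D3(BJ)/def2-SVP, the barrier in electronic energy above the reactant at its lowest located minimum in the gas phase comes to 14.9 kcal/mol at B3LYP-D3(BJ)/def2-SVP, 15.3 kcal/mol at B3LYP/6-31G(d), 14.9 kcal/mol at B3LYP-D3(BJ)/6-31G(d), 14.4 kcal/mol at ωB97X-D/def2-TZVP and 13.4 kcal/mol at ωB97M-V/def2-TZVP.

Three of these values can be set directly beside the one from the level of the geometry. Set against B3LYP-D3(BJ)/def2-SVP, B3LYP/6-31G(d)//B3LYP-D3(BJ)/def2-SVP moves the barrier, counted from the reactant at its lowest located minimum, by 0.4 kcal/mol, which counts as about the same, both in electronic energy in the gas phase, and set against B3LYP-D3(BJ)/def2-SVP, B3LYP-D3(BJ)/6-31G(d)//B3LYP-D3(BJ)/def2-SVP moves the barrier, counted from the reactant at its lowest located minimum, by 0.0 kcal/mol, which counts as about the same, both in electronic energy in the gas phase. For the third comparison, set against B3LYP-D3(BJ)/def2-SVP, ωB97X-D/def2-TZVP//B3LYP-D3(BJ)/def2-SVP moves the barrier, counted from the reactant at its lowest located minimum, by 0.5 kcal/mol, which counts as about the same, both in electronic energy in the gas phase.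

The surroundings come last, with two solvents and two continuum models for each. For the first solvent, going from the gas phase to a conductor-like polarizable continuum model of acetonitrile at B3LYP-D3(BJ)/def2-SVP, in electronic energy, moves the barrier, counted from the reactant at its lowest located minimum, by 0.4 kcal/mol, which counts as about the same, and going from the gas phase to the SMD (solvation model based on density) continuum model of acetonitrile at B3LYP-D3(BJ)/def2-SVP, in electronic energy, moves the barrier, counted from the reactant at its lowest located minimum, by 0.3 kcal/mol, which counts as about the same. For the second solvent, going from the gas phase to a conductor-like polarizable continuum model of toluene at B3LYP-D3(BJ)/def2-SVP, in electronic energy, moves the barrier, counted from the reactant at its lowest located minimum, by 0.2 kcal/mol, which counts as about the same, and going from the gas phase to the SMD (solvation model based on density) continuum model of toluene at B3LYP-D3(BJ)/def2-SVP, in electronic energy, moves the barrier, counted from the reactant at its lowest located minimum, by 0.1 kcal/mol, which counts as about the same.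

Where does the step lead? The path ends with a reaction energy in electronic energy between the minima at the two ends of the path at ωB97M-V/def2-TZVP//B3LYP-D3(BJ)/def2-SVP in the gas phase that comes to 0.7 kcal/mol. Beside it stands a reaction energy in electronic energy between the minima at the two ends of the path at B3LYP-D3(BJ)/def2-SVP in the gas phase that comes to 0.6 kcal/mol. Next comes a reaction energy in electronic energy between the separate, relaxed molecules of the two sides at ωB97M-V/def2-TZVP//B3LYP-D3(BJ)/def2-SVP in the gas phase that comes to 0.0 kcal/mol. The blind forecast of 0.0 kcal/mol for the reaction energy in electronic energy between the separate, relaxed molecules of the two sides at ωB97M-V/def2-TZVP//B3LYP-D3(BJ)/def2-SVP in the gas phase came out exactly right, which counts as a hit.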